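`COC(=O)O[B:8](OC(=O)OC)[C@H:9]1[CH:2]=[CH:1][CH:7]=[CH:4]1`

One bond has to be made and one has to be broken: B8-C2 forms and B8-C9 breaks, in the step `COC(=O)O[B:8](OC(=O)OC)[C@H:9]1[CH:2]=[CH:1][CH:7]=[CH:4]1>>COC(=O)O[B:8](OC(=O)OC)[C@@H:2]1[CH:9]=[CH:4][CH:7]=[CH:1]1`. Boron stands on C9 on the left and on C2 on the right, and C9 and C2 are neighbours in the five-membered ring. The two carbonate groups on B8 stay where they are. Around the ring, C9-C4 rises to a double bond, C1-C7 rises to a double bond, C2-C1 drops to a single bond and C7-C4 drops to a single bond.

The step drawn here, read from left to right, is a [1,5]-sigmatropic shift of a boryl group around a cyclopentadiene ring. The molecules on the two sides of this step are the same, though atoms have changed places: the step is degenerate.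

Which structures do the energies of this step rest on? The saddle point and the minima on both sides were optimised at B3LYP-D3(BJ)/def2-SVP. Every other level named here is a single point on those geometries.

How high is the barrier at the level of the geometries, and what separates the two sides there? The level is B3LYP-D3(BJ)/def2-SVP in the gas phase and the energies are given in electronic energy, unless something else is named; a barrier is counted from the reactant at its lowest located minimum. The calculation gives a barrier in electronic energy above the reactant at its lowest located minimum at B3LYP-D3(BJ)/def2-SVP in the gas phase that comes to 8.6 kcal/mol. Beside it stands a reaction energy of 0.3 kcal/mol in electronic energy between the separate, relaxed molecules of the two sides at B3LYP-D3(BJ)/def2-SVP in the gas phase.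

How far do these numbers differ at another level? The next level to ask about keeps the basis set of the geometries and replaces the functional. What does ωB97X-D/def2-SVP give for the step? A single point there yields a barrier in electronic energy above the reactant at its lowest located minimum at ωB97X-D/def2-SVP//B3LYP-D3(BJ)/def2-SVP in the gas phase that comes to 8.0 kcal/mol. With it comes a reaction energy of 0.4 kcal/mol in electronic energy between the separate, relaxed molecules of the two sides at ωB97X-D/def2-SVP//B3LYP-D3(BJ)/def2-SVP in the gas phase. Going from B3LYP-D3(BJ)/def2-SVP to ωB97X-D/def2-SVP//B3LYP-D3(BJ)/def2-SVP, in electronic energy in the gas phase, moves the barrier, counted from the reactant at its lowest located minimum, by 0.6 kcal/mol, which counts as about the same.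

What happens to the numbers once the basis set is replaced as well? The functional of that single point stays, and the basis set changes. Here the computed step has a barrier in electronic energy above the reactant at its lowest located minimum at ωB97X-D/def2-TZVP//B3LYP-D3(BJ)/def2-SVP in the gas phase that comes to 9.3 kcal/mol. Next to that barrier stands a reaction energy of 0.3 kcal/mol in electronic energy between the separate, relaxed molecules of the two sides at ωB97X-D/def2-TZVP//B3LYP-D3(BJ)/def2-SVP in the gas phase. Going from B3LYP-D3(BJ)/def2-SVP to ωB97X-D/def2-TZVP//B3LYP-D3(BJ)/def2-SVP, in electronic energy in the gas phase, moves the barrier, counted from the reactant at its lowest located minimum, by 0.7 kcal/mol, which counts as about the same.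

One more basis set remains, again with that functional. What does ωB97X-D/6-311+G(d,p) give for the step? The single point there comes to a barrier in electronic energy above the reactant at its lowest located minimum at ωB97X-D/6-311+G(d,p)//B3LYP-D3(BJ)/def2-SVP in the gas phase that comes to 9.2 kcal/mol. Along with it the calculation has a reaction energy of 0.3 kcal/mol in electronic energy between the separate, relaxed molecules of the two sides at ωB97X-D/6-311+G(d,p)//B3LYP-D3(BJ)/def2-SVP in the gas phase. Going from B3LYP-D3(BJ)/def2-SVP to ωB97X-D/6-311+G(d,p)//B3LYP-D3(BJ)/def2-SVP, in electronic energy in the gas phase, moves the barrier, counted from the reactant at its lowest located minimum, by 0.6 kcal/mol, which counts as about the same.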